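The four dienes `Cl[C:8]1=[CH:4][CH:3]=[CH:5]C1`, `CO[C:8]1=[CH:4][CH:3]=[CH:5]C1`, `CC[C:8]1=[CH:4][CH:3]=[CH:5]C1` and `C[C:8]1=[CH:4][CH:3]=[CH:5]C1` are five-membered rings that differ in one substituent: chloro, methoxy, ethyl or methyl. That group stands on C8, one terminus of the diene. The other terminus, C5, bears only hydrogen, and C4 and C3 lie between the two. A ring methylene carbon links C8 and C5 on the other side. All four dienes meet the same partner, `[CH2:1]=[C:7](Br)C=O`. Its C7 bears a bromine atom and a formyl group, and its C1 is a methylene end.

The chloro member, `Cl[C:8]1=[CH:4][CH:3]=[CH:5]C1.O=C[C:7](Br)=[CH2:1]>>O=C[C@@:7]1(Br)[C@@H:5]2C[C@@:8](Cl)([CH:4]=[CH:3]2)[CH2:1]1`, can stand for what all four share. Two bonds form, C8-C1 and C5-C7. C8-C4, C3-C5 and C1-C7 each drop to a single bond, and C4-C3 rises to a double bond. In each member the reacting atoms form a ring of six atoms at the transition state. The product, `O=C[C@:7]1(Br)[CH2:1][C@:8]2(Cl)[CH:4]=[CH:3][C@H:5]1C2` in the chloro case, is bicyclic: C8 and C5 are its bridgeheads, the former ring methylene carbon bridges them, and C3 and C4 form a second bridge, with C7 and C1 as the third. C8 keeps the varied group and C7 keeps the bromine atom and the formyl group.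

What differs, then, sits on one reacting atom. C8 is an end of the new bond C8-C1 and no end of C5-C7. As drawn, the members fall into three groups by the atom that joins the substituent to C8: carbon in the ethyl and methyl members, oxygen in the methoxy member, chlorine in the chloro member. The ethyl group is the methyl group with one carbon added at its outer end. C5, C7 and C1 carry the same groups throughout.

Three questions stand open. How high is the barrier for each member? Which other quantity changes from member to member along with it? And how far has each new bond come at the transition state?

For the energies that come next, barriers are counted from the separated molecules; unless something else is named they are given in electronic energy, in the gas phase, at ωB97M-V/def2-TZVP//B3LYP-D3(BJ)/def2-SVP. In the calculation the four members stand in rising order of the barrier in electronic energy above the separated molecules at ωB97M-V/def2-TZVP//B3LYP-D3(BJ)/def2-SVP in the gas phase: the ethyl member, 10.8 kcal/mol, and the methyl member, 10.9 kcal/mol, about the same; the chloro member, 12.1 kcal/mol, and the methoxy member, 12.5 kcal/mol, about the same. The spread between them comes to a range of 1.7 kcal/mol between the lowest and the highest value of the barrier in electronic energy above the separated molecules at ωB97M-V/def2-TZVP//B3LYP-D3(BJ)/def2-SVP in the gas phase in the series. With the energies taken on the geometry-optimisation method alone, the series spans a range of 2.0 kcal/mol between the lowest and the highest value of the barrier in electronic energy above the separated molecules at B3LYP-D3(BJ)/def2-SVP in the gas phase in the series.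

The reaction energy is the first quantity to set beside these barriers. Each of the four reactions is a single step from the separated molecules to the bicyclic product, and the calculation places them in rising order of the reaction energy in electronic energy between the separate, relaxed molecules of the two sides at ωB97M-V/def2-TZVP//B3LYP-D3(BJ)/def2-SVP in the gas phase: the chloro member, -32.6 kcal/mol, and the ethyl member, -31.8 kcal/mol, and the methyl member, -31.8 kcal/mol, about the same; the methoxy member, -28.7 kcal/mol.

The transition states come next, and for them charges are IAO charges and bond orders are Wiberg bond orders in the IAO basis, at B3LYP-D3(BJ)/def2-SVP. How far has the reaction come at that point? The transition state is early in all four members. Which of the two new bonds has come further in each member? The optimised structures line up in rising order of the length of C5-C7 at the transition state: the methoxy member, 2.46 Å; the chloro member, 2.58 Å, and the methyl member, 2.59 Å, and the ethyl member, 2.60 Å, about the same. For the bond that ends on the substituted carbon, the optimised structures have a C8-C1 distance of 2.01 Å at the transition state of the methoxy member and a C8-C1 distance of 2.03 Å at the transition state of the chloro member. The remaining two structures have a C8-C1 distance of 2.02 Å at the transition state of the methyl member and a C8-C1 distance of 2.02 Å at the transition state of the ethyl member. At the transition state of the methoxy member, C8-C1 is further along than C5-C7, and C8-C1 is further along than C5-C7 at the transition state of the chloro member. In the two members joined through carbon, the same question has one answer each: at the transition state of the methyl member, C5-C7 is less advanced than C8-C1, and at the transition state of the ethyl member, C8-C1 is further along than C5-C7.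

The atom that bears the varied group remains to be examined. What charge does it carry? The calculation ranks the members in rising order of the charge on C8 at the transition state: the chloro member, 0.02 e; the ethyl member, 0.05 e, and the methyl member, 0.05 e, about the same; the methoxy member, 0.23 e. Does the charge on C8 at the transition state go along with the barrier here?

Among the four members, in two of the four pairs that differ in both, the lower barrier in electronic energy above the separated molecules at ωB97M-V/def2-TZVP//B3LYP-D3(BJ)/def2-SVP in the gas phase goes with the less positive charge on C8 at the transition state, in the other two with the more positive: the two do not go one way together.

C1 is the atom that meets C8 in the new bond. Its charge gives the members in rising order of the charge on C1 at the transition state: the methoxy member, -0.27 e; the chloro member, -0.24 e, and the ethyl member, -0.24 e, and the methyl member, -0.24 e, about the same. The atoms of the other new bond carry the same groups in all four members, and their charges can be read side by side. The methoxy structure has a charge of -0.12 e on C5 at the transition state of the methoxy member and a charge of -0.13 e on C7. The chloro structure has a charge of -0.11 e on C5 at the transition state of the chloro member and a charge of -0.14 e on C7.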